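What does the barrier of this step come to in each of two kinds of calculation, and what should I allow for on a next step of its class?

Look first at what sits on the reacting atoms in the drawing: `C[CH2:8]C.N[N:5](N)[CH:1]=O>>C[CH:8](C)[CH:1]=O.N[NH:5]N`. The bonds that change in this step: a carbon-carbon bond forms, a hydrogen-nitrogen bond forms, a carbon-hydrogen bond breaks and a carbon-nitrogen bond breaks; the members of its class, steps that start from two molecules, drawn from a public data set and recomputed here, share this pattern. Membership goes by the changing bonds and by which of them share an atom, not by what else the molecules bear; the largest member has 10 non-hydrogen atoms.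

Now take the two molecules in turn. One is propane, and its reacting carbon C8 is the central one, carrying two methyl groups and two hydrogens, one of them the named H8. The other is a formamide. Its nitrogen N5 carries two amino groups and bears no hydrogen as drawn. Its formyl carbon C1 is double-bonded to oxygen, carries one hydrogen and is tied to N5. In this step, H8 passes from C8 to N5, and C1 passes from N5 to C8: C8-H8 and N5-C1 break, while C8-C1 and H8-N5 form. At the saddle point, C8, H8, N5 and C1 form a ring of four atoms. The new carbon-carbon bond gives isobutyraldehyde, where C8 bears two methyl groups, one hydrogen and the formyl group. The new hydrogen-nitrogen bond gives triazane, where N5 bears two amino groups and the former H8.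

Gas phase, electronic energies, barriers from the separated molecules; the geometries come from B3LYP-D3(BJ)/def2-SVP. At B3LYP/def2-SVP this step's barrier is 78.4 kcal/mol, at B3LYP-D3(BJ)/def2-SVP 71.6 kcal/mol: a move by -6.8 kcal/mol. The 130 steps of its class computed alike show -6.1 kcal/mol in the median for that change, eight of ten between -7.7 kcal/mol and -4.8 kcal/mol: this step lies inside that span. The barrier at B3LYP-D3(BJ)/def2-SVP of a next step computed alike is estimated by its barrier at B3LYP/def2-SVP with the class's median added, give or take 1.6 kcal/mol: of the steps counted, eight of ten or more bear that out. On this step itself the barrier at B3LYP/def2-SVP lies 6.8 kcal/mol from the one at B3LYP-D3(BJ)/def2-SVP; the median added brings it to 72.3 kcal/mol, 0.7 kcal/mol away: within the allowance. This step is one of the 130 steps counted.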